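`Fc1c(F)c(F)c([N:4]=[N+:2]=[N-:5])c(F)c1F.C[C:8](C)=[CH:6][N+](=O)[O-]`

Both reactions start from the same alkene, `C[C:8](C)=[CH:6][N+](=O)[O-]`, and both build the same kind of ring. C6 carries the nitro group and a hydrogen, and C8 carries the two methyl groups. Each azide brings a chain of three nitrogens: N4 bears the aromatic ring, N2 is the central atom and N5 is the terminal one. The drawn reaction for the pentafluorophenyl member is `Fc1c(F)c(F)c([N:4]=[N+:2]=[N-:5])c(F)c1F.C[C:8](C)=[CH:6][N+](=O)[O-]>>C[C:8]1(C)[N:5]=[N:2][N:4](c2c(F)c(F)c(F)c(F)c2F)[C@H:6]1[N+](=O)[O-]`. Two bonds form, N4-C6 and N5-C8, and C6, C8, N5, N2 and N4 close into a ring of five atoms.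

One thing differs, and that is the group on N4. In the other member the azide is `Fc1ccc([N:4]=[N+:2]=[N-:5])cc1`. The 4-fluorophenyl ring has one fluorine, while the pentafluorophenyl ring has a fluorine on every carbon except the one bonded to N4. The varied group therefore stands directly on an atom that forms a new bond.

A careful reader needs answers to several questions. Does a change on N4 reach the barrier at all, and in which direction? Does it touch the bond that N4 itself makes, or N5-C8 at the other end of the azide, or both? Does it alter the energy of the whole step?

The barrier comes first. What follows is electronic energy at ωB97M-V/def2-TZVP on geometries from B3LYP-D3(BJ)/def2-SVP in the gas phase, with each barrier counted from the separated molecules, wherever nothing else is named. For this pair of azides, from the 4-fluorophenyl member to the pentafluorophenyl member the barrier in electronic energy above the separated molecules at ωB97M-V/def2-TZVP//B3LYP-D3(BJ)/def2-SVP in the gas phase goes down by 1.4 kcal/mol, from 19.8 kcal/mol to 18.4 kcal/mol.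

Next, what has to be known is the state of each new bond at the saddle point. The bond to ask about is N4-C6, on the nitrogen that bears the group; then comes N5-C8. Bond orders are Wiberg bond orders in the IAO basis, at B3LYP-D3(BJ)/def2-SVP. Set side by side, the two members are about the same in the mean share of their change in bond order that the two forming bonds have made, the share of its change in bond order that N4-C6 has made, the share of its change in bond order that N5-C8 has made and the synchronicity, all at the transition state. As for the position along the path, the transition state is early in both members.

Where does each step end? Each closes to its ring, `CC1(C)N=NN(c2c(F)c(F)c(F)c(F)c2F)[C@H]1[N+](=O)[O-]` in one member and `CC1(C)N=NN(c2ccc(F)cc2)[C@H]1[N+](=O)[O-]` in the other, and the reaction energy in electronic energy between the separate, relaxed molecules of the two sides at ωB97M-V/def2-TZVP//B3LYP-D3(BJ)/def2-SVP in the gas phase for the 4-fluorophenyl member, -33.3 kcal/mol, and that for the pentafluorophenyl member, -33.7 kcal/mol, are about the same.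

A last check goes to the barrier on the level of the geometries, where the barrier in electronic energy above the separated molecules at B3LYP-D3(BJ)/def2-SVP in the gas phase for the 4-fluorophenyl member, 13.7 kcal/mol, is higher than that for the pentafluorophenyl member, 12.2 kcal/mol.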